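Which groups sit on the reacting atoms? The reactant is `C[CH:8](O)[NH:6][C:1](C)(N)[CH3:5]`, an open chain in which N6 links two carbons and keeps one hydrogen of its own. C8 bears a methyl group, a hydroxyl group and the hydrogen H8. C1 bears an amino group and two methyl groups. One of these methyl groups is C5; the other carries no label and takes no part in the change.

What is the step as a whole? It is drawn as `C[CH:8](O)[NH:6][C:1](C)(N)[CH3:5]>>C/[C:8](O)=[NH+:6]\[C-:1](C)N.[CH4:5]`, with one molecule on the left and two on the right.

The steps of its class are taken from two public data sets and computed anew: those in which the same pattern of bonds between the same elements forms, breaks and changes in order.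

Which bonds change at these atoms? Two bonds break and one forms, all in the same step. C1-C5 breaks. C8-H8 breaks. C5-H8 forms. In the reactant, C8 and C5 are linked through N6 and C1, and H8 is bonded to C8 alone. So H8 passes from one carbon to the other, and C5 departs with it as methane, `C`.

What is left behind? The second product is `C/[C:8](O)=[NH+:6]\[C-:1](C)N`. It is drawn with a double bond joining C8 to N6, and N6 now bears a positive formal charge. C1 now bears a negative formal charge, and its amino group and unlabelled methyl group stay in place. C8 and C1 each have four neighbours in the reactant and three in this product. The two formal charges cancel, so this product is neutral overall, as the reactant is.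

Both barriers are electronic energies in the gas phase, counted from the minimum at the reactant end of the path, on geometries from B3LYP-D3(BJ)/def2-SVP.

This step's barrier reads 79.2 kcal/mol at M06-2X/def2-TZVP and 79.1 kcal/mol at ωB97M-V/def2-TZVP, a move by -0.1 kcal/mol.

Among the 79 steps of its class computed alike the median move is +0.4 kcal/mol; between -0.1 kcal/mol and +0.8 kcal/mol lie eight of ten: this step lies at the lower edge of that span.

The class's median move, +0.4 kcal/mol, is small: what counts on a next step of this class computed alike is the allowance: the barrier at M06-2X/def2-TZVP with the median added came within 0.5 kcal/mol of the barrier at ωB97M-V/def2-TZVP in eight of ten or more of these steps.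

On this step itself 79.2 kcal/mol with the median added gives 79.6 kcal/mol, 0.5 kcal/mol from the 79.1 kcal/mol at ωB97M-V/def2-TZVP: within that allowance; with nothing added the two barriers lie 0.1 kcal/mol apart; this step is one of the 79 steps counted.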